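`C[C:5]1(C)[CH:2]=[C:3](C(=O)C(F)(F)F)[CH:1]=[CH:7][S:6]1>>C[C:5](C)=[CH:2]/[C:3](C(=O)C(F)(F)F)=[CH:1]\[CH:7]=[S:6]`

`C[C:5]1(C)[CH:2]=[C:3](c2cc(F)cc(F)c2)[CH:1]=[CH:7][S:6]1>>C[C:5](C)=[CH:2]/[C:3](c1cc(F)cc(F)c1)=[CH:1]\[CH:7]=[S:6]`

One class holds both reactions shown: taken from left to right as drawn, either one is a six-electron ring opening of a 2H-thiopyran, in which the bond from sulfur to the saturated ring carbon breaks, to an open-chain thiocarbonyl compound with a cis middle double bond.

Both members share one reacting frame: the sulfur atom S6 and the five carbons C5, C2, C3, C1 and C7, with two methyl groups on C5. On the left-hand side of each reaction these six atoms form a ring with the double bonds C2-C3 and C1-C7, and S6-C5 closes that ring. On the right-hand side of each reaction stands an open chain that runs from C5 through C2, C3, C1 and C7 to S6, with sulfur at one end as a thiocarbonyl group. The bond changes are the same for both members. S6-C5 breaks, and the ring is gone. C5-C2 rises to a double bond, C3-C1 rises to a double bond, and S6-C7 rises to a double bond. C2-C3 drops to a single bond, and C1-C7 drops to a single bond.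

The one group that is changed stands on C3. The trifluoroacetyl member carries a trifluoroacetyl group there, attached through its carbonyl carbon, and the 3,5-difluorophenyl member carries a 3,5-difluorophenyl group, attached through a ring carbon. On each side the group thus sits on an atom whose bonds change: C3 is an end of C2-C3 on the left and an end of C3-C1 on the right. C2 stands between C3 and C5, and C1 and C7 stand between C3 and S6.

Only the level changes; the reaction energies stay electronic and in the gas phase; which member has the lower, that is the more negative, reaction energy is said only for differences above 1.0 kcal/mol; structures are not part of the comparison: reactants and products are those optimised at B3LYP-D3(BJ)/def2-SVP for both levels; for both members the reaction energy is taken between the reactant and the product, each at its lowest located minimum, right-hand side less left-hand side.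

The trifluoroacetyl member's reaction energy at B3LYP-D3(BJ)/def2-SVP amounts to 17.8 kcal/mol, the 3,5-difluorophenyl member's to 13.2 kcal/mol: the 3,5-difluorophenyl member is lower in reaction energy by 4.6 kcal/mol.

At B3LYP-D3(BJ)/def2-TZVP, 17.6 kcal/mol is computed as the reaction energy of the trifluoroacetyl member, 12.2 kcal/mol as that of the 3,5-difluorophenyl member, so that the 3,5-difluorophenyl member lies 5.4 kcal/mol lower.

The 3,5-difluorophenyl member's reaction energy less the trifluoroacetyl member's equals the energy of an exchange on paper, in which the 3,5-difluorophenyl member's reaction runs forwards and the trifluoroacetyl member's backwards.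

Between B3LYP-D3(BJ)/def2-SVP and B3LYP-D3(BJ)/def2-TZVP the shifts in reaction energy are -0.2 kcal/mol for the trifluoroacetyl member, -1.0 kcal/mol for the 3,5-difluorophenyl member; that takes the difference from -4.6 kcal/mol to -5.4 kcal/mol: a change of 0.8 kcal/mol.

From 242 reactions of this class 263 pairs were formed and counted: signs aside, the median is 0.6 kcal/mol for a reaction energy's shift and 0.4 kcal/mol for a difference's change, and 0.7 kcal/mol bounds the change in eight pairs out of ten; 222 pairs can be ranked at B3LYP-D3(BJ)/def2-SVP, and at B3LYP-D3(BJ)/def2-TZVP the ranking is unchanged in 216, reversed in none and lost, as too close, in 6; this pair is part of that count.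

Looking ahead to the next pair of this class, no correction is applied: the difference at B3LYP-D3(BJ)/def2-SVP is taken over at B3LYP-D3(BJ)/def2-TZVP, and eight times out of ten that misses by 0.7 kcal/mol or less; the lower member stays the lower in 216 of 222 pairs that can be ranked; for a single reaction energy the median shift is 0.6 kcal/mol, above the difference's 0.4 kcal/mol yet under two times that; the counts compare one setting with the other and give no verdict on either level.

Carried over unchanged, this pair's difference would be off by 0.8 kcal/mol, outside the 0.7 kcal/mol allowed; the 3,5-difluorophenyl member stays the lower member, at B3LYP-D3(BJ)/def2-SVP and at B3LYP-D3(BJ)/def2-TZVP.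

How often such an estimate holds was counted on some computed cases of the class; for further cases it may hold less often.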